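`O=[C:9]1[CH2:4][C:7](C(F)F)=[C:3](Cl)[CH2:2][O:6]1`

Bonds to break: C4-C9 and C2-O6. Bonds to make: none between atoms that start out apart, and everything else is a change of bond order between neighbours. The reaction as drawn: `O=[C:9]1[CH2:4][C:7](C(F)F)=[C:3](Cl)[CH2:2][O:6]1>>O=[C:9]=[O:6].FC(F)[C:7](=[CH2:4])[C:3](Cl)=[CH2:2]`. As drawn, from left to right, this step is a retro-hetero-Diels-Alder loss of carbon dioxide from a 3,6-dihydro-2-pyranone to a diene.

Now the reactant. It is a six-membered ring, running C9, C4, C7, C3, C2, O6 and back to C9. C9 is the carbonyl carbon: it carries the exocyclic oxygen and is bonded to the ring oxygen O6, and those atoms make up the ester link of the ring. C4 and C2 are the two methylene carbons, each with two hydrogens. C4 stands between C9 and C7, and C2 stands between C3 and O6. The ring has one carbon-carbon double bond, C7-C3, and both of its atoms are substituted: C7 bears the difluoromethyl group, C3 bears a chlorine.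

The two bonds that break are both ring bonds, and they flank the ester link: C4-C9 ties a methylene carbon to the carbonyl carbon, C2-O6 ties the other methylene carbon to the ring oxygen. C4-C7 rises to a double bond, C3-C2 rises to a double bond and O6-C9 rises to a double bond, while C7-C3 drops to a single bond. The bonds to the chlorine and to the difluoromethyl group stand on no list of changes.

Out come two molecules, and the ring is gone: carbon dioxide `O=[C:9]=[O:6]`, whose carbon is C9, and the diene `[CH2:2]=[C:3](Cl)[C:7](=[CH2:4])C(F)F`, with methylene ends at C4 and C2.

Both barriers are electronic energies in the gas phase, counted from the reactant at its lowest located minimum, on geometries from B3LYP-D3(BJ)/def2-SVP. 47.2 kcal/mol at B3LYP/def2-SVP, 46.0 kcal/mol at B3LYP-D3(BJ)/def2-SVP: this step's barrier moves by -1.2 kcal/mol between the two. For that change the class's median is -1.0 kcal/mol over 476 steps computed alike; eight of ten lie between -1.7 kcal/mol and -0.1 kcal/mol; this step lies inside that span. Add the class's median to a barrier at B3LYP/def2-SVP: in eight of ten or more of these steps the sum lay within 0.9 kcal/mol of the barrier at B3LYP-D3(BJ)/def2-SVP; on a next step of the class allow for as much. Held against this step: the sum, 46.2 kcal/mol, lies 0.2 kcal/mol from the barrier at B3LYP-D3(BJ)/def2-SVP, 46.0 kcal/mol: inside the allowance.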